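`CC[C:4](=[CH2:8])[CH:1]=[O:7].C1C[CH:5]=[CH:3]O1>>CC[C:4]1=[CH:1][O:7][C@@H:5]2CCO[C@@H:3]2[CH2:8]1`

`F[C:4](=[CH2:8])[CH:1]=[O:7].C1C[CH:5]=[CH:3]O1>>F[C:4]1=[CH:1][O:7][C@@H:5]2CCO[C@@H:3]2[CH2:8]1`

As drawn, from left to right, either reaction is a hetero-Diels-Alder reaction of a heterodiene with an alkene.

The ethyl member and the fluoro member share the same alkene, a dihydrofuran: a five-membered ring with one oxygen atom, in which C3 of the C3-C5 double bond is attached to the ring oxygen and C5 to a ring methylene group. The heterodiene in each member is an unsaturated aldehyde whose reacting chain runs from the terminal methylene carbon C8 through C4 and the aldehyde carbon C1 to the oxygen O7. In both reactions C8-C3 forms, O7-C5 forms, and no bond breaks. C8-C4 drops to a single bond, C1-O7 drops to a single bond, C3-C5 drops to a single bond, and C4-C1 rises to a double bond. The one group that differs stands on C4: an ethyl group in the ethyl member, a fluorine atom in the fluoro member. C4 forms no new bond itself and sits next to C8, an atom that does. Each product is a fused bicycle, in which a six-membered ring of C4, C1, O7, C5, C3 and C8 shares the carbons C3 and C5 with the five-membered ring of the dihydrofuran. The ethyl group or fluorine atom remains on C4, a carbon of the double bond in the six-membered ring.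

One set of geometries, from the gas phase, serves both media; every barrier below is an electronic energy at B3LYP-D3(BJ)/def2-SVP; no lower barrier is named where the two lie within 1.0 kcal/mol; either member's barrier starts from the separated molecules. The members are compared by their endo transition states, and the exo ones are left out.

In the gas phase one finds a barrier of 21.2 kcal/mol for the ethyl member and of 19.8 kcal/mol for the fluoro member: the fluoro member has the lower barrier, by 1.4 kcal/mol.

For the ethyl member the barrier in a conductor-like polarizable continuum model of acetonitrile is 22.2 kcal/mol, for the fluoro member it is 19.8 kcal/mol, a gap of 2.4 kcal/mol with the fluoro member as the lower.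

Going from the gas phase to the conductor-like model of acetonitrile, the barrier of the ethyl member moves by +1.0 kcal/mol, that of the fluoro member by 0.0 kcal/mol; with its sign, as the fluoro member's barrier less the ethyl member's, the gap reads -1.4 kcal/mol and then -2.4 kcal/mol: a move of 1.0 kcal/mol.

Taking the counted pairs of the class together, 110 pairs of 138 reactions, the same change of medium moves a barrier by 1.0 kcal/mol in the median and a pair's gap by 0.5 kcal/mol, sizes without sign; eight of ten gaps move by 1.3 kcal/mol or less; where the gap is called in the gas phase, in 65 pairs, the order holds in the conductor-like model of acetonitrile in 63, turns in none and is too close to call in 2; this pair is one of those counted.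

Where a further pair of the class comes in, the gap in the conductor-like model of acetonitrile is estimated as the gap in the gas phase, plus or minus 1.3 kcal/mol in eight cases of ten; the barriers themselves move at least twice as far: 1.0 kcal/mol in the median against 0.5 kcal/mol; none of these numbers says how accurate the continuum model is.

For this pair the gap's move is 1.0 kcal/mol: within the 1.3 kcal/mol that covers eight cases of ten; the pair's order holds: the fluoro member has the lower barrier in the gas phase and in the conductor-like model of acetonitrile.

How often such an estimate holds was counted on some computed cases of the class; for further cases it may hold less often.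

Outside that comparison, on the same geometries, the more reliable ωB97M-V/def2-TZVP gives gas-phase barriers of 28.9 kcal/mol for the ethyl member and 27.9 kcal/mol for the fluoro member.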